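Question: which bonds change in each of the two computed steps that begin with `[H]/N=C(/N)C(C)(C)[C-]=[NH2+]`, what does each saddle point look like, and how high does each barrier stand?

Answer. As drawn, the first structure, with labels `[H]/N=[C:8](/[NH2:7])[C:6](C)(C)[C-:1]=[NH2+:5]`, is an acyclic chain. C8 has a double bond to an imine nitrogen that bears one hydrogen, a single bond to the amino nitrogen N7, and a single bond to C6. C6 is a quaternary carbon. Besides C8 it holds two methyl groups and C1. C1 has two neighbours, C6 and N5, and is drawn with a formal negative charge. Its bond to N5 is drawn double, and N5, with two hydrogens, is drawn with a formal positive charge. C1 and C8 are both attached to C6 and have no bond to each other.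

One atom, one label, from the first structure to the last: that is our bookkeeping. Among like atoms of a molecule the calculations do not say which one carries a label on. From the first structure to the last, by the labels: C1-C8 and C1-N7 are there at the end and were not at the start; C8-N7 was there at the start and is not at the end; C8-C6 breaks and forms again on the way. Which of these changes belongs to which step? What molecule stands between the two steps, and at what energy?

In step 1 C1-C8 forms and C8-C6 breaks. The whole group on C8, imine nitrogen and N7 included, is bonded to C6 in the reactant and to C1 in the product. That gives `[H]/N=C(/N)C(N)=C(C)C`, with labels `[H]/N=[C:8](\[C:1]([NH2:5])=[C:6](C)C)[NH2:7]`. Reading the drawing, C1 now has three neighbours: N5, C6 and C8. C1-C6 rises to a double bond. C1-N5 drops to a single bond. Both formal charges are gone, N5 is a plain amino group, and C6 holds its two methyl groups at one side of the carbon-carbon double bond. The molecule remains acyclic.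

How high is the barrier? A barrier counts from the molecule before its step, optimised on its own, and stands, like every energy here, at B3LYP-D3/TZVP in the gas phase; all are electronic energies, without zero-point or thermal corrections. The energies are the RGD1 data set's own, at B3LYP-D3/TZVP; the set tied each saddle point to its reaction by a trained classifier and reports no path followed from any of them at a DFT level; bond orders and charges are ours, at B3LYP-D3(BJ)/def2-SVP on its geometries. The data set lists step 2 in the opposite direction: there the side told here as the reactant is listed as the product, and the barrier told here is counted from the data set's own energies of the saddle point and of that side. For the climb the calculation finds a barrier of 31.9 kcal/mol for step 1. Between its two sides stands a reaction energy of -34.2 kcal/mol for step 1.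

What does the saddle point look like? The atoms C1, C6 and C8 form a ring of three atoms there, and the changing bond to N5 lies outside that ring. The optimised structure has C1-C8 at 1.86 Å and C8-C6 at 1.92 Å at the saddle point of step 1. How much bonding do these distances carry? A word on the measure: the bond orders are of Wiberg's kind, in the IAO basis and the charges are IAO charges, at B3LYP-D3(BJ)/def2-SVP on the data set's geometries. For the two bonds to C8 this gives a bond order of 0.50 for C1-C8 at the saddle point of step 1 and a bond order of 0.46 for C8-C6. The two bonds whose drawn multiplicity changes show a bond order of 1.30 for C1-N5 and a bond order of 1.31 for C1-C6.

Now the second step. In its reactant N7 sits on C8, C8 sits on C1, and C1 is double-bonded to C6. In step 2 C8-C6 and C1-N7 form and C8-N7 breaks. The product is `[H]/N=C1\C(C)(C)C1(N)N`, with labels `[H]/N=[C:8]1/[C:1]([NH2:7])([NH2:5])[C:6]1(C)C`. The drawing holds a three-membered ring. Its members are C1, C6 and C8. C8 keeps its double bond to the imine nitrogen, which stands outside the ring, and has lost its amino group. C1 carries two amino groups, N5 and N7, and has four single bonds. C1-C6 drops to a single bond. C6 is a quaternary carbon with two methyl groups and two ring bonds.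

At the saddle point the reacting atoms C8, N7, C1 and C6 form a ring of four atoms. Computed there are C8-N7 at 1.48 Å and C8-C6 at 2.69 Å and C1-N7 at 1.67 Å at the saddle point of step 2. The bond orders there are a bond order of 0.93 for C8-N7, a bond order of 0.63 for C1-N7 and a bond order of 0.19 for C8-C6. The fourth changing bond has a bond order of 1.46 for C1-C6. The climb here comes to a barrier of 90.8 kcal/mol for step 2. Its two sides differ by a reaction energy of 36.7 kcal/mol for step 2. In the other direction stands a reverse barrier of 54.1 kcal/mol for step 2.

Now the two steps laid end to end. We have joined these steps, which the data set holds as separate entries: one entry's product is the next entry's reactant, and its energies in the two entries agree within 0.05 kcal/mol. The numbers do not say that a molecule would take this road. On one common scale we have the product of step 1 lying 34.2 kcal/mol below the starting molecule. That molecule faces two saddle points: from the product of step 1 it is 66.1 kcal/mol back over step 1's saddle point and 90.8 kcal/mol on over step 2's: the way back is the lower one. On the top of the profile: no point of this chain lies higher than the saddle point of step 2, 56.6 kcal/mol above the starting molecule. Its make-up: the saddle point of step 2 lies 56.6 kcal/mol above the starting molecule: the product of step 1 lies 34.2 kcal/mol below the starting molecule, and step 2's barrier of 90.8 kcal/mol comes on top of that. On the steps compared: the largest barrier, 90.8 kcal/mol, is step 2's, and no rise to a later saddle point is larger: judged by electronic energy, step 2 is the slowest step of this chain. And the balance: this chain ends 2.5 kcal/mol above the starting molecule.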